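`C1CC1[N+:2](=[CH2:9])[O-:7].N#CC[CH:1]=[CH2:6]`

Let us put the bonds on the board, by their labels. C9-C1 forms and O7-C6 forms. Those are the two new links between the partners. The rest is bookkeeping inside each partner: C9-N2 drops to a single bond, and C1-C6 drops to a single bond as well. N2-O7 is drawn single on both sides of the arrow, and we leave it there.

Now the structures. One partner is `C1CC1[N+:2](=[CH2:9])[O-:7]`. In it N2 carries a formal positive charge and a cyclopropyl group, it is doubly bonded to the methylene carbon C9, and it holds O7, which carries the formal negative charge. The other partner is `N#CC[CH:1]=[CH2:6]`. There C6 is the terminal methylene carbon of the alkene, and C1 is the inner carbon, which bears the methylene group that leads on to the cyano group. The product is `N#CC[C@H:1]1[CH2:9][N:2](C2CC2)[O:7][CH2:6]1`, a saturated ring in which C1, C9, N2, O7 and C6 are joined in that sequence, with the cyanomethyl arm still on C1 and the cyclopropyl group still on N2. At the transition state the reacting atoms form a ring of five atoms, and the arrangement we are following is the exo one.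

What do we want to know as we walk along the path? How many stages does it have? Where on it does the transition state sit? How far has each of the two new bonds come there? And how high is the climb?

Two conventions go in the corner of the board, and then we leave them alone. On bonding, by bond order is meant the Wiberg bond order in the IAO basis, by charge the IAO charge. On energies, unless something else is named, an energy here is an electronic energy at B3LYP-D3(BJ)/def2-SVP in the gas phase, and a barrier is counted from the complex of the two partners.

We start at the reactant end and look at the two gaps, from C9 across to C1 and from O7 across to C6. In the calculation, 2% into the stretch of the path in which the bonds change, the electronic energy at B3LYP-D3(BJ)/def2-SVP in the gas phase stands at 6.9 kcal/mol above the complex of the two partners; C9-C1 is 2.83 Å long (bond order 0.05), O7-C6 is 2.59 Å long (0.06).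

As for the outline of the route, the path runs in one stage. Next we ask where the top is, and the computed path says that the transition state lies at 54% of the stretch of the path in which the bonds change. Let us stop right there and look at the same two contacts again: 54% into the stretch of the path in which the bonds change, the electronic energy at B3LYP-D3(BJ)/def2-SVP in the gas phase stands at 18.2 kcal/mol above the complex of the two partners; C9-C1 is 2.12 Å long (bond order 0.43), O7-C6 is 2.10 Å long (0.38). Weighing the two new bonds against each other, at the transition state, C9-C1 and O7-C6 are about equally far along. On the position of the top itself, judged by how far the bond changes have come, the transition state is central.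

That brings us to the height. The path's own top corresponds to a barrier in electronic energy above the complex of the two partners at B3LYP-D3(BJ)/def2-SVP in the gas phase that comes to 18.2 kcal/mol. On the same geometries, a second treatment of the energy yields a barrier in electronic energy above the complex of the two partners at ωB97M-V/def2-TZVP//B3LYP-D3(BJ)/def2-SVP in the gas phase that comes to 21.2 kcal/mol.

What remains is the product end, where we look at the two new bonds of the ring and at how far the energy has come down: 97% into the stretch of the path in which the bonds change, the electronic energy at B3LYP-D3(BJ)/def2-SVP in the gas phase stands at 8.5 kcal/mol below the complex of the two partners; C9-C1 is 1.61 Å long (bond order 0.93), O7-C6 is 1.62 Å long (0.86).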